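How high is the barrier of this step, when I keep seeing several different numbers for it?

Start with the drawing, before any energy: `Cl/[CH:7]=[CH:4]/[CH:3]=[CH2:8].Fc1c(F)c(F)c(C[CH:5]=[O:1])c(F)c1F>>Fc1c(F)c(F)c(C[C@@H:5]2[C@@H:7](Cl)[CH:4]=[CH:3][CH2:8][O:1]2)c(F)c1F`. Look at what sits on the reacting atoms. The four-carbon chain runs C7, C4, C3, C8. Its C7 end carries the chlorine, and its C8 end is a bare methylene. In the other molecule, C5 is the aldehyde carbon, doubly bonded to O1. A methylene links C5 to a pentafluorophenyl ring. Two bonds form, C7-C5 and C8-O1, and the product has a six-membered ring containing oxygen. Inside that ring, C4-C3 rises to a double bond. C7-C4 drops to a single bond, C3-C8 drops to a single bond and C5-O1 drops to a single bond. The transition state is the exo one, with a ring of six reacting atoms.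

The step drawn here, read from left to right, is a hetero-Diels-Alder reaction of a diene with a heterodienophile.

From these structures alone, the forecaster reasoned that an aldehyde carbonyl would be a poor partner because its carbon-oxygen pi bond is strong and polarized. It expected the chlorine on C7 to do little for the diene. The forecaster thought that the pentafluorophenyl ring would help only a little through its inductive pull. For the overall energy, the forecaster reasoned that two pi bonds would be traded for two sigma bonds. It expected the new ring to cost little. The forecaster argued that the strong carbon-oxygen pi bond should make the gain smaller than with an all-carbon partner.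

Now turn to the calculation. Unless the sentence names something else, read every energy as electronic energy at ωB97M-V/def2-TZVP on geometries from B3LYP-D3(BJ)/def2-SVP in the gas phase and every barrier as measured from the separated molecules. On that footing the calculation gives a 26.7 kcal/mol barrier at ωB97M-V/def2-TZVP//B3LYP-D3(BJ)/def2-SVP in the gas phase, in electronic energy, above the separated molecules. The blind forecast of 27.0 kcal/mol for the barrier in electronic energy above the separated molecules at ωB97M-V/def2-TZVP//B3LYP-D3(BJ)/def2-SVP in the gas phase was 0.3 kcal/mol too high, which counts as a hit.

Your several numbers come from the level of theory, with the same structures underneath: on the geometries optimised at B3LYP-D3(BJ)/def2-SVP, the saddle point's and those of the minima on both sides, the barrier in electronic energy above the separated molecules in the gas phase comes to 19.5 kcal/mol at B3LYP-D3(BJ)/def2-SVP, 24.6 kcal/mol at B3LYP-D3(BJ)/def2-TZVP, 24.4 kcal/mol at ωB97X-D/def2-SVP, 29.1 kcal/mol at ωB97X-D/def2-TZVP and 26.7 kcal/mol at ωB97M-V/def2-TZVP. Take the level of the geometry as the reference for each comparison. From B3LYP-D3(BJ)/def2-SVP to B3LYP-D3(BJ)/def2-TZVP//B3LYP-D3(BJ)/def2-SVP the barrier, counted from the separated molecules, rises by 5.1 kcal/mol; both barriers are in electronic energy in the gas phase. Next, from B3LYP-D3(BJ)/def2-SVP to ωB97X-D/def2-SVP//B3LYP-D3(BJ)/def2-SVP the barrier, counted from the separated molecules, rises by 4.9 kcal/mol; both barriers are in electronic energy in the gas phase. Finally, from B3LYP-D3(BJ)/def2-SVP to ωB97X-D/def2-TZVP//B3LYP-D3(BJ)/def2-SVP the barrier, counted from the separated molecules, rises by 9.6 kcal/mol; both barriers are in electronic energy in the gas phase.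

Where does the step lead? The geometry's own level gives a -19.1 kcal/mol reaction energy at B3LYP-D3(BJ)/def2-SVP in the gas phase, in electronic energy, between the minima at the two ends of the path. The path ends at a -23.5 kcal/mol reaction energy at ωB97M-V/def2-TZVP//B3LYP-D3(BJ)/def2-SVP in the gas phase, in electronic energy, between the minima at the two ends of the path. The two sides stand at a -29.6 kcal/mol reaction energy at ωB97M-V/def2-TZVP//B3LYP-D3(BJ)/def2-SVP in the gas phase, in electronic energy, between the separate, relaxed molecules of the two sides. The blind forecast of -16.0 kcal/mol for the reaction energy in electronic energy between the separate, relaxed molecules of the two sides at ωB97M-V/def2-TZVP//B3LYP-D3(BJ)/def2-SVP in the gas phase was 13.6 kcal/mol too high.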